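`[H]/N=[CH:5]/[C:2](N)=O.C[C:9](N)=[O:8]`

Of the bonds to be made and broken, C9-C5 forms, O8-C2 forms and C2-C5 breaks, and you read that off the reaction as drawn: `[H]/N=[CH:5]/[C:2](N)=O.C[C:9](N)=[O:8]>>[H]/N=[CH:5]/[C:9](C)(N)[O:8][C:2](N)=O`. What changes in this step is this: a carbon-carbon bond forms, a carbon-oxygen bond forms, a carbon-carbon bond breaks and a carbon-oxygen double bond becomes a single bond; the class of this step holds steps that start from two molecules, taken from a public data set and computed anew, that share one pattern of such changes with it. Membership goes by the changing bonds and by which of them share an atom, not by what else the molecules bear; the largest member has 10 non-hydrogen atoms.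

What are the two molecules? One is an amide in which the carbonyl carbon C2 bears its oxygen, an amino group and C5. That C5 is an imine carbon: it carries one hydrogen and a double bond to a nitrogen that has a hydrogen of its own. The other molecule is acetamide, with C9 bearing a methyl group, an amino group and a double bond to O8.

Where do you look for the change? Look at the four atoms C2, C5, C9 and O8. C9-O8 drops to a single bond. At the saddle point these reacting atoms form a ring of four atoms.

What is new in the product? C9 now bears four groups: the methyl group, the amino group, O8 and the imine carbon C5. C2 now bears O8 in place of C5, which makes it the carbonyl carbon of a carbamate.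

Barriers from the separated molecules, in electronic energy, in the gas phase, on geometries optimised at B3LYP-D3(BJ)/def2-SVP. -6.6 kcal/mol: by so much this step's barrier moves from B3LYP/def2-SVP, 74.3 kcal/mol, to B3LYP-D3(BJ)/def2-SVP, 67.7 kcal/mol. Over 73 steps of the class, computed alike, that change has a median of -5.4 kcal/mol; its middle eight tenths run from -7.3 kcal/mol to -4.3 kcal/mol: this step lies inside that span. What carries over to a next step computed alike is the barrier at B3LYP/def2-SVP plus the class's median, with an allowance of 1.9 kcal/mol, as an estimate of the barrier at B3LYP-D3(BJ)/def2-SVP: the sum lay that near in eight of ten or more of the steps counted. If nothing is added, this step's barrier at B3LYP/def2-SVP is 6.6 kcal/mol off the one at B3LYP-D3(BJ)/def2-SVP; the sum with the median, 68.9 kcal/mol, is 1.2 kcal/mol off, within the allowance. This step is itself among the 73 steps counted.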